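`CC(N[C:4](C)=[CH2:6])/[N:3]=[CH:8]\C.[H][H]`

How far does the barrier of this hydrogen addition differ from one level of theory to the next?

Start with the ring of six atoms at the saddle point in which the bonds change: C6, Ha, Hb, N3, C8 and C4. Now the reaction as drawn: `CC(N[C:4](C)=[CH2:6])/[N:3]=[CH:8]\C.[H][H]>>CC1N[C:4](C)([CH3:6])[CH:8](C)[NH:3]1`. On the left stands an open chain with two double bonds, C4-C6 and C8-N3, and beside it the hydrogen molecule, Hb-Ha. Reading across to the right, C6-Ha forms, N3-Hb forms and C4-C8 forms, while Hb-Ha breaks. C4-C6 drops to a single bond, and C8-N3 drops to a single bond. The product is a ring of five atoms, three carbons and two nitrogens. C4-C8 closes it; C4 now carries two methyl groups, C8 carries one, and N3 carries a hydrogen. The hydrogen molecule thus hands its two atoms to two separate sites on the chain: Ha goes to C6 and Hb goes to N3.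

The saddle point and the minima on both sides were optimised at B3LYP-D3(BJ)/def2-SVP, and every other level here is a single point on those geometries. How high does the saddle point stand above the separated molecules? And how far does that figure differ at each other level? Energies are given in electronic energy at B3LYP-D3(BJ)/def2-SVP in the gas phase, unless something else is named, and a barrier is counted from the separated molecules. The calculation finds a barrier in electronic energy above the separated molecules at B3LYP-D3(BJ)/def2-SVP in the gas phase that comes to 54.8 kcal/mol for this step.

The first single point gives the step a barrier in electronic energy above the separated molecules at B3LYP/def2-SVP//B3LYP-D3(BJ)/def2-SVP in the gas phase that comes to 61.0 kcal/mol. Going from B3LYP-D3(BJ)/def2-SVP to B3LYP/def2-SVP//B3LYP-D3(BJ)/def2-SVP, in electronic energy in the gas phase, raises the barrier, counted from the separated molecules, by 6.2 kcal/mol.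

Two levels remain, and they share a basis set of their own. On the geometries already in hand, the step then shows a barrier in electronic energy above the separated molecules at M06-2X/def2-TZVP//B3LYP-D3(BJ)/def2-SVP in the gas phase that comes to 64.6 kcal/mol. Going from B3LYP-D3(BJ)/def2-SVP to M06-2X/def2-TZVP//B3LYP-D3(BJ)/def2-SVP, in electronic energy in the gas phase, raises the barrier, counted from the separated molecules, by 9.8 kcal/mol.

The same geometries carry, as the final entry, a barrier in electronic energy above the separated molecules at ωB97M-V/def2-TZVP//B3LYP-D3(BJ)/def2-SVP in the gas phase that comes to 64.1 kcal/mol. Going from B3LYP-D3(BJ)/def2-SVP to ωB97M-V/def2-TZVP//B3LYP-D3(BJ)/def2-SVP, in electronic energy in the gas phase, raises the barrier, counted from the separated molecules, by 9.3 kcal/mol.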